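`C[C:1](=[S:9])[O:5][c:7]1cccc(C(=O)C(F)(F)F)c1`

Start with two bonds, and take your pencil to them: C7-S9 has to be made and C7-O5 has to be broken. You can find both in the reaction as drawn, `C[C:1](=[S:9])[O:5][c:7]1cccc(C(=O)C(F)(F)F)c1>>C[C:1]([S:9][c:7]1cccc(C(=O)C(F)(F)F)c1)=[O:5]`. What kind of step is this? As drawn, from left to right, this step is a 1,3 shift of an aryl group from oxygen to sulfur in O-aryl thiono compounds.

Now read the drawing with me, atom by atom. C7 is a carbon of the benzene ring. On the left it is joined to O5, and on the right it is joined to S9. The same ring carries, meta to C7, a ketone group that bears a trifluoromethyl group, and this group is drawn alike on both sides of the arrow. Then look at C1, the carbon that carries the methyl group. You will see that C1 is bonded to both O5 and S9 on each side of the arrow. On the left, S9 is the doubly bonded partner of C1, and O5 links C1 to the ring. On the right the two atoms have changed roles: O5 is the doubly bonded partner, and S9 links C1 to the ring. Put as bond changes, C1-S9 drops to a single bond and O5-C1 rises to a double bond.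

You have the atoms; now you need two conventions for the numbers: what follows is electronic energy at B3LYP-D3(BJ)/def2-SVP in the gas phase, with each barrier counted from the minimum at the reactant end of the path, wherever nothing else is named, and the bond orders are of Wiberg's kind, in the IAO basis. The path runs in one stage.

Follow that path with your eye on C7 and its two neighbours, S9 and O5: 24% into the stretch of the path in which the bonds change, the electronic energy at B3LYP-D3(BJ)/def2-SVP in the gas phase stands at 30.0 kcal/mol above the minimum at the reactant end of the path; C7-S9 is 2.42 Å long (bond order 0.21), C7-O5 is 1.60 Å long (0.78).

Where does the transition state lie? The transition state lies at 49% of the stretch of the path in which the bonds change. How high does it stand? The climb comes out as a barrier of 40.8 kcal/mol above the minimum at the reactant end of the path, in electronic energy at B3LYP-D3(BJ)/def2-SVP in the gas phase. Beside it stands a barrier of 42.8 kcal/mol above the minimum at the reactant end of the path, in electronic energy at ωB97M-V/def2-TZVP//B3LYP-D3(BJ)/def2-SVP in the gas phase. How far have the bond changes come there? Judged by how far the bond changes have come at the transition state, 54% on average (under 40% early, over 60% late), the transition state is central; the per cent of the stretch says where it lies on the way, which is another measure.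

Then look again at C7, with C7-S9 and C7-O5 in view: 76% into the stretch of the path in which the bonds change, the electronic energy at B3LYP-D3(BJ)/def2-SVP in the gas phase stands at 28.8 kcal/mol above the minimum at the reactant end of the path; C7-S9 is 2.10 Å long (bond order 0.86), C7-O5 is 2.10 Å long (0.12).

Mark this: At 76% of that stretch the path is not yet at its end: the energy there lies 39.6 kcal/mol above the minimum at the product end of the path. For the step as a whole, the calculation gives a -10.8 kcal/mol reaction energy between the minima at the two ends of the path, in electronic energy at B3LYP-D3(BJ)/def2-SVP in the gas phase.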